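`COC(=O)[C:7](C)=[N+:9]=[N-:3].FC(F)(F)[C:1]#[CH:4]>>COC(=O)[C@:7]1(C)[N:9]=[N:3][C:1](C(F)(F)F)=[CH:4]1`

`CC(=O)[C:7](C)=[N+:9]=[N-:3].FC(F)(F)[C:1]#[CH:4]>>CC(=O)[C@:7]1(C)[N:9]=[N:3][C:1](C(F)(F)F)=[CH:4]1`

One class holds both reactions shown: taken from left to right as drawn, either one is a 1,3-dipolar cycloaddition of a diazo compound to an alkyne.

One group is changed between the two drawings: the methoxycarbonyl member has a methoxycarbonyl group on C7, where the acetyl member has an acetyl group. On the left-hand side of each reaction I see two molecules: the diazo compound, with the chain C7, N9, N3, and the alkyne, whose triple bond joins C1 and C4, with a trifluoromethyl group on C1 and a hydrogen on C4. On the right-hand side I see one molecule, a ring of five atoms running C7, N9, N3, C1, C4 and back to C7. That ring has two bonds that the left-hand side lacks: C7-C4 and N3-C1. No pair of atoms bonded on the left-hand side stands unbonded on the right-hand side. C7-N9, drawn double on the left-hand side, is drawn single on the right-hand side, and C4-C1, drawn triple, is drawn double. The plus charge on N9 and the minus charge on N3 are gone from the right-hand side. The changed group stands on C7 on both sides, directly on an atom whose bonds change. Its carbonyl carbon is bonded to C7 in both members; what differs is that carbon's other partner, two bonds from C7: a methoxy group in the methoxycarbonyl member, a methyl group in the acetyl member.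

Lower means further towards the negative; at 1.0 kcal/mol or less apart, two reaction energies are too close to call; what is compared throughout is the electronic reaction energy at B3LYP-D3(BJ)/def2-SVP; reactants and products keep their gas-phase structures, and the solvent model is applied to these in a single-point calculation; either member's reaction energy is a difference between the separate, relaxed molecules of the two sides: right-hand side less left-hand side.

In the gas phase the methoxycarbonyl member shows a reaction energy of -49.9 kcal/mol, the acetyl member one of -50.1 kcal/mol; neither is named as the lower, since 0.2 kcal/mol is too close to call.

For the reaction energy in a conductor-like polarizable continuum model of acetonitrile the calculation returns -51.0 kcal/mol for the methoxycarbonyl member and -49.9 kcal/mol for the acetyl member, so that the methoxycarbonyl member lies 1.1 kcal/mol lower.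

The difference, the acetyl member's reaction energy less the methoxycarbonyl member's, is what a formal exchange would cost or give: the acetyl member's reaction forwards together with the methoxycarbonyl member's backwards.

As the medium changes, the methoxycarbonyl member's reaction energy shifts by -1.1 kcal/mol, the acetyl member's by +0.2 kcal/mol; the difference was -0.2 kcal/mol and becomes +1.1 kcal/mol: a change of 1.3 kcal/mol.

From 315 reactions of this class 329 pairs were formed and counted: a pair's difference changes by a median of 0.6 kcal/mol, against 1.0 kcal/mol for a reaction energy alone, both as sizes; in eight pairs out of ten the change is 1.6 kcal/mol or less; a lower member is named in the gas phase in 261 pairs; in the conductor-like model of acetonitrile that member stays lower in 227, gives way in none, and the call is too close in 34; the pairs counted for the class include this pair.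

In the case of one more pair from this class, the difference in the conductor-like model of acetonitrile can be put equal to the one in the gas phase, a rule that is off by 1.6 kcal/mol or less eight times out of ten; of the 261 ranked pairs the ranking survives in 227; for a single reaction energy the median shift is 1.0 kcal/mol: above a difference's 0.6 kcal/mol, yet under twice that; what is measured is the change of medium, not the error of the continuum model.

This pair: a change of 1.3 kcal/mol in the difference, within the 1.6 kcal/mol that covers eight pairs in ten; the call is too close in the gas phase; in the conductor-like model of acetonitrile the lower reaction energy belongs to the methoxycarbonyl member.

How often such an estimate holds was counted on some computed cases of the class; for further cases it may hold less often.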